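Notes to self on what "the barrier" of this cycloaddition means. Start with the drawings. The diene `[CH2:8]=[CH:7]/[CH:6]=[CH:5]/F` carries a fluorine on C5, and its other terminus C8 is a plain methylene end. The alkene `N#C/[CH:2]=[CH:1]/C#N` has one cyano group on C1 and one on C2, on opposite sides of the double bond. C8-C2 forms and C5-C1 forms. C8-C7, C6-C5 and C2-C1 each drop to a single bond, while C7-C6 rises to a double bond. The reacting atoms make a ring of six at the transition state, and the product is `N#C[C@H]1[C@H](C#N)CC=C[C@@H]1F`, with the fluorine-bearing carbon next to a cyano-bearing one.

Now the blind forecast. The forecaster reasoned that the two cyano groups lower the empty orbital of the alkene, so that it should react more easily than an unactivated alkene. The forecaster thought that fluorine gives through its lone pair and pulls inductively, so the diene was expected to be helped only slightly compared with the unsubstituted one. From this it expected a moderate barrier. For the reaction energy the forecaster argued that two pi bonds are traded for two sigma bonds, which should release a lot of energy. The forecaster judged that the substituents and the new ring would cost the product little.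

Convention for what comes next: energies are given in electronic energy at ωB97M-V/def2-TZVP//B3LYP-D3(BJ)/def2-SVP in the gas phase, unless something else is named, and a barrier is counted from the separated molecules. The calculation finds a barrier of 16.4 kcal/mol in electronic energy above the separated molecules at ωB97M-V/def2-TZVP//B3LYP-D3(BJ)/def2-SVP in the gas phase. On that number: the blind forecast of 18.0 kcal/mol for the barrier in electronic energy above the separated molecules at ωB97M-V/def2-TZVP//B3LYP-D3(BJ)/def2-SVP in the gas phase was 1.6 kcal/mol too high, which counts as a hit. The energy of the whole step comes out as a -46.8 kcal/mol reaction energy in electronic energy between the separate, relaxed molecules of the two sides at ωB97M-V/def2-TZVP//B3LYP-D3(BJ)/def2-SVP in the gas phase. The blind forecast of -38.0 kcal/mol for the reaction energy in electronic energy between the separate, relaxed molecules of the two sides at ωB97M-V/def2-TZVP//B3LYP-D3(BJ)/def2-SVP in the gas phase was 8.8 kcal/mol too high.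

Next, the kinds of energy for the same saddle point. With vibrations in their ground state one gets a barrier of 18.3 kcal/mol in electronic energy with zero-point energy above the separated molecules at ωB97M-V/def2-TZVP//B3LYP-D3(BJ)/def2-SVP in the gas phase. The thermal version is a barrier of 17.4 kcal/mol in enthalpy above the separated molecules at ωB97M-V/def2-TZVP//B3LYP-D3(BJ)/def2-SVP in the gas phase. The free energy of activation is the free energy of the saddle point minus that of the starting molecules, at a chosen temperature and standard state. Here that is a barrier of 30.9 kcal/mol in free energy (harmonic, 1 atm) above the separated molecules at ωB97M-V/def2-TZVP//B3LYP-D3(BJ)/def2-SVP in the gas phase. Treating the low modes differently yields a barrier of 31.3 kcal/mol in free energy (low modes after Grimme, 1 atm) above the separated molecules at ωB97M-V/def2-TZVP//B3LYP-D3(BJ)/def2-SVP in the gas phase. Changing the standard state leaves a barrier of 29.0 kcal/mol in free energy (harmonic, 1 M) above the separated molecules at ωB97M-V/def2-TZVP//B3LYP-D3(BJ)/def2-SVP in the gas phase, and with both changes the result is a barrier of 29.5 kcal/mol in free energy (low modes after Grimme, 1 M) above the separated molecules at ωB97M-V/def2-TZVP//B3LYP-D3(BJ)/def2-SVP in the gas phase.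

Then the level of theory: keeping the structures of the saddle point and of the minima on both sides as B3LYP-D3(BJ)/def2-SVP gave them, the barrier in electronic energy above the separated molecules in the gas phase is 10.8 kcal/mol at B3LYP-D3(BJ)/def2-SVP, 10.0 kcal/mol at B3LYP-D3(BJ)/6-31G(d), 13.7 kcal/mol at M06-2X/6-311+G(d,p) and 16.4 kcal/mol at ωB97M-V/def2-TZVP. Against the geometry's own level, in electronic energy in the gas phase, the change from B3LYP-D3(BJ)/def2-SVP to B3LYP-D3(BJ)/6-31G(d)//B3LYP-D3(BJ)/def2-SVP moves the barrier, counted from the separated molecules, by 0.9 kcal/mol, which counts as about the same. Likewise, in electronic energy in the gas phase, the change from B3LYP-D3(BJ)/def2-SVP to M06-2X/6-311+G(d,p)//B3LYP-D3(BJ)/def2-SVP raises the barrier, counted from the separated molecules, by 2.8 kcal/mol.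

Finally the medium. For toluene, going from the gas phase to a conductor-like polarizable continuum model of toluene at B3LYP-D3(BJ)/def2-SVP, in electronic energy, moves the barrier, counted from the separated molecules, by 0.4 kcal/mol, which counts as about the same, and going from the gas phase to the SMD (solvation model based on density) continuum model of toluene at B3LYP-D3(BJ)/def2-SVP, in electronic energy, moves the barrier, counted from the separated molecules, by 0.0 kcal/mol, which counts as about the same. For acetonitrile, going from the gas phase to a conductor-like polarizable continuum model of acetonitrile at B3LYP-D3(BJ)/def2-SVP, in electronic energy, moves the barrier, counted from the separated molecules, by 0.8 kcal/mol, which counts as about the same, and going from the gas phase to the SMD (solvation model based on density) continuum model of acetonitrile at B3LYP-D3(BJ)/def2-SVP, in electronic energy, lowers the barrier, counted from the separated molecules, by 1.2 kcal/mol.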